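In `Clc1ccccc1[N:9]=[N+:8]=[N-:4].CN(C)[CH:1]=[CH2:7]>>CN(C)[C@@H:1]1[N:4]=[N:8][N:9](c2ccccc2Cl)[CH2:7]1`, the two carbons of the alkene carry different groups: C1 bears the dimethylamino group and C7 is a methylene end. The azide chain runs N9, N8, N4. N9 bears the chlorophenyl ring, whose chlorine stands on the ring carbon next to the one bonded to N9. N8 has a formal positive charge, while N4 has a formal negative charge and bears no group. Two bonds form, N9-C7 and N4-C1, so the nitrogen with the ring joins the methylene carbon and the terminal nitrogen joins the carbon with the dimethylamino group. The drawn product has a five-membered ring of C1, N4, N8, N9 and C7. C7-C1 drops to a single bond, and N9-N8 drops to a single bond.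

The step drawn here, read from left to right, is a 1,3-dipolar cycloaddition of an azide to an alkene.

The saddle point and the minima on both sides were optimised at B3LYP-D3(BJ)/def2-SVP in the gas phase, and at that saddle point the reacting atoms form a ring of five atoms. Every other level named here is a single point on those structures. How high is the barrier at the level of the geometry, and what number does each of the other levels give?

Unless the sentence names something else, read every energy as electronic energy at B3LYP-D3(BJ)/def2-SVP in the gas phase and every barrier as measured from the separated molecules. The step has a barrier that comes to 14.8 kcal/mol in electronic energy above the separated molecules at B3LYP-D3(BJ)/def2-SVP in the gas phase. Its two ends are separated by a reaction energy that comes to -24.8 kcal/mol in electronic energy between the separate, relaxed molecules of the two sides at B3LYP-D3(BJ)/def2-SVP in the gas phase.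

The basis set is the first thing to vary, with the functional kept. One single point returns a barrier that comes to 12.2 kcal/mol in electronic energy above the separated molecules at B3LYP-D3(BJ)/6-31G(d)//B3LYP-D3(BJ)/def2-SVP in the gas phase. Its counterpart for the whole step is a reaction energy that comes to -28.0 kcal/mol in electronic energy between the separate, relaxed molecules of the two sides at B3LYP-D3(BJ)/6-31G(d)//B3LYP-D3(BJ)/def2-SVP in the gas phase. Set against B3LYP-D3(BJ)/def2-SVP, B3LYP-D3(BJ)/6-31G(d)//B3LYP-D3(BJ)/def2-SVP lowers the barrier, counted from the separated molecules, by 2.6 kcal/mol; both barriers are in electronic energy in the gas phase.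

A second basis set brings a barrier that comes to 18.5 kcal/mol in electronic energy above the separated molecules at B3LYP-D3(BJ)/def2-TZVP//B3LYP-D3(BJ)/def2-SVP in the gas phase. Beside it stands a reaction energy that comes to -18.7 kcal/mol in electronic energy between the separate, relaxed molecules of the two sides at B3LYP-D3(BJ)/def2-TZVP//B3LYP-D3(BJ)/def2-SVP in the gas phase. Set against B3LYP-D3(BJ)/def2-SVP, B3LYP-D3(BJ)/def2-TZVP//B3LYP-D3(BJ)/def2-SVP raises the barrier, counted from the separated molecules, by 3.7 kcal/mol; both barriers are in electronic energy in the gas phase.

What happens when the functional changes and the basis set of the geometry stays? The calculation then arrives at a barrier that comes to 15.0 kcal/mol in electronic energy above the separated molecules at PBE0-D3(BJ)/def2-SVP//B3LYP-D3(BJ)/def2-SVP in the gas phase. For the whole step there is a reaction energy that comes to -32.0 kcal/mol in electronic energy between the separate, relaxed molecules of the two sides at PBE0-D3(BJ)/def2-SVP//B3LYP-D3(BJ)/def2-SVP in the gas phase. Set against B3LYP-D3(BJ)/def2-SVP, PBE0-D3(BJ)/def2-SVP//B3LYP-D3(BJ)/def2-SVP moves the barrier, counted from the separated molecules, by 0.2 kcal/mol: the two values count as about the same; both barriers are in electronic energy in the gas phase.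

Two levels remain, and each differs from the geometry's own in both functional and basis set. The first of them yields a barrier that comes to 21.2 kcal/mol in electronic energy above the separated molecules at ωB97M-V/def2-TZVP//B3LYP-D3(BJ)/def2-SVP in the gas phase. Its partner is a reaction energy that comes to -29.8 kcal/mol in electronic energy between the separate, relaxed molecules of the two sides at ωB97M-V/def2-TZVP//B3LYP-D3(BJ)/def2-SVP in the gas phase. Set against B3LYP-D3(BJ)/def2-SVP, ωB97M-V/def2-TZVP//B3LYP-D3(BJ)/def2-SVP raises the barrier, counted from the separated molecules, by 6.4 kcal/mol; both barriers are in electronic energy in the gas phase.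

The remaining single point comes to a barrier that comes to 19.7 kcal/mol in electronic energy above the separated molecules at ωB97X-D/6-311+G(d,p)//B3LYP-D3(BJ)/def2-SVP in the gas phase. With it goes a reaction energy that comes to -30.0 kcal/mol in electronic energy between the separate, relaxed molecules of the two sides at ωB97X-D/6-311+G(d,p)//B3LYP-D3(BJ)/def2-SVP in the gas phase. Set against B3LYP-D3(BJ)/def2-SVP, ωB97X-D/6-311+G(d,p)//B3LYP-D3(BJ)/def2-SVP raises the barrier, counted from the separated molecules, by 4.9 kcal/mol; both barriers are in electronic energy in the gas phase.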